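Student: How high is the barrier of this step, and how much does the number differ from one level of theory to another?

Tutor: Let's begin with the drawing: `C1CC1/[C:8]([CH3:5])=[CH:2]/[CH:3]=[O:1]>>C1CC1[C:8](=[CH2:5])/[CH:2]=[CH:3]\[OH:1]`. On the left, C8 carries a cyclopropyl group and a methyl group, C5, which holds H5. C8 is double-bonded to C2, and next to C2 stands C3, the carbon of the aldehyde group, with O1 at the end of the chain. Reading across to the right, H5-C5 breaks and H5-O1 forms. C5-C8 and C2-C3 each rise to a double bond, while C8-C2 and C3-O1 each drop to a single bond. As drawn, from left to right, this step is a [1,5] sigmatropic shift of hydrogen from a methyl group, cis to the carbonyl group, to the oxygen of an enone or enal, giving a dienol.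

The saddle point and the minima on both sides were optimised at B3LYP-D3(BJ)/def2-SVP, and every other level is a single point on those geometries. How high is the barrier on the optimised structures, and what do the other levels give on them? For the numbers, unless something else is named, barriers are counted from the reactant at its lowest located minimum and given in electronic energy, in the gas phase, at B3LYP-D3(BJ)/def2-SVP.

On the optimised structures, the step has a barrier of 27.0 kcal/mol above the reactant at its lowest located minimum, in electronic energy at B3LYP-D3(BJ)/def2-SVP in the gas phase. The first single point gives a barrier of 30.9 kcal/mol above the reactant at its lowest located minimum, in electronic energy at B3LYP/6-31G(d)//B3LYP-D3(BJ)/def2-SVP in the gas phase. The second comes to a barrier of 28.1 kcal/mol above the reactant at its lowest located minimum, in electronic energy at B3LYP-D3(BJ)/def2-TZVP//B3LYP-D3(BJ)/def2-SVP in the gas phase. With the third, the step has a barrier of 29.9 kcal/mol above the reactant at its lowest located minimum, in electronic energy at ωB97X-D/6-311+G(d,p)//B3LYP-D3(BJ)/def2-SVP in the gas phase. The fourth gives a barrier of 29.6 kcal/mol above the reactant at its lowest located minimum, in electronic energy at ωB97X-D/def2-TZVP//B3LYP-D3(BJ)/def2-SVP in the gas phase.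

Now to the other end of the path, the product. The optimised structures give a 10.5 kcal/mol reaction energy between the reactant and the product, each at its lowest located minimum, in electronic energy at B3LYP-D3(BJ)/def2-SVP in the gas phase. The single points, in the same order, begin with a 15.4 kcal/mol reaction energy between the reactant and the product, each at its lowest located minimum, in electronic energy at B3LYP/6-31G(d)//B3LYP-D3(BJ)/def2-SVP in the gas phase and a 9.9 kcal/mol reaction energy between the reactant and the product, each at its lowest located minimum, in electronic energy at B3LYP-D3(BJ)/def2-TZVP//B3LYP-D3(BJ)/def2-SVP in the gas phase. The remaining two give a 10.4 kcal/mol reaction energy between the reactant and the product, each at its lowest located minimum, in electronic energy at ωB97X-D/6-311+G(d,p)//B3LYP-D3(BJ)/def2-SVP in the gas phase and a 10.4 kcal/mol reaction energy between the reactant and the product, each at its lowest located minimum, in electronic energy at ωB97X-D/def2-TZVP//B3LYP-D3(BJ)/def2-SVP in the gas phase.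

How far does each barrier lie from the one on the optimised structures? Taking the levels in the same order, from B3LYP-D3(BJ)/def2-SVP to B3LYP/6-31G(d)//B3LYP-D3(BJ)/def2-SVP the barrier, counted from the reactant at its lowest located minimum, rises by 3.9 kcal/mol; both barriers are in electronic energy in the gas phase. Next, from B3LYP-D3(BJ)/def2-SVP to ωB97X-D/6-311+G(d,p)//B3LYP-D3(BJ)/def2-SVP the barrier, counted from the reactant at its lowest located minimum, rises by 2.9 kcal/mol; both barriers are in electronic energy in the gas phase. Lastly, from B3LYP-D3(BJ)/def2-SVP to ωB97X-D/def2-TZVP//B3LYP-D3(BJ)/def2-SVP the barrier, counted from the reactant at its lowest located minimum, rises by 2.6 kcal/mol; both barriers are in electronic energy in the gas phase.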